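`CC[CH:1]=[C:6]=O.CCO[CH:8]=[CH2:9]`

The bonds to be made are C1-C9 and C6-C8, in the reaction `CC[CH:1]=[C:6]=O.CCO[CH:8]=[CH2:9]>>CCO[C@H:8]1[C:6](=O)[C@H:1](CC)[CH2:9]1`. The step drawn here, read from left to right, is a [2+2] cycloaddition of a ketene with an alkene to a cyclobutanone. The left side holds two molecules. One is ethylketene, in which C1 carries an ethyl group and one hydrogen and is double-bonded to C6, while C6 carries a doubly bonded oxygen and no hydrogen. The other is ethyl vinyl ether, in which C8 carries the ethoxy group through its oxygen, along with one hydrogen, and is double-bonded to C9, a methylene end. The right side holds a single molecule, a four-membered ring ketone with one ethyl and one ethoxy substituent. C1-C9 and C6-C8 are the new bonds of that ring. C1-C6 drops to a single bond, and C8-C9 drops to a single bond; no pair of atoms comes apart. In the product, C6 is the carbonyl carbon, bonded to C1 and C8, and C9 is the ring methylene, also bonded to C1 and C8. C1 and C8 each keep one hydrogen and their substituent, and both are drawn as stereocentres with a defined configuration. The comparison is of electronic energies in the gas phase; reaction energies are differences between the separate, relaxed molecules of the two sides; the geometries come from B3LYP-D3(BJ)/def2-SVP and stay the same at both levels. This step's reaction energy is -17.2 kcal/mol at B3LYP/def2-SVP and -23.1 kcal/mol at B3LYP-D3(BJ)/def2-SVP, a shift of -5.9 kcal/mol. For this class (85 counted steps), the same change of level shifts the reaction energy by -6.2 kcal/mol in the median, by -7.5 kcal/mol to -5.0 kcal/mol in eight of ten; this step, one of those counted, lies inside that span. As to a further step of the class, the estimate of the reaction energy at B3LYP-D3(BJ)/def2-SVP is the value at B3LYP/def2-SVP less 6.2 kcal/mol, usually to within 1.3 kcal/mol (how far the span above reaches from its median); that margin is on the change of level alone. Applied to this step, the rule turns -17.2 kcal/mol into -23.4 kcal/mol (less 6.2 kcal/mol), where B3LYP-D3(BJ)/def2-SVP gives -23.1 kcal/mol, 0.3 kcal/mol away, inside the margin.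

How often such an estimate holds was counted on some computed cases of the class; for further cases it may hold less often.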